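`C[C@H:4]1[O:3][C:6](=O)[CH2:8][CH:5]=[C:7]1c1ccoc1`

The reactant is a cyclic ester with a methyl group on C4 and a furan ring on C7: `C[C@H:4]1[O:3][C:6](=O)[CH2:8][CH:5]=[C:7]1c1ccoc1>>C/[CH:4]=[C:7](\c1ccoc1)[CH:5]=[CH2:8].O=[C:6]=[O:3]`. As drawn, from left to right, this step is a retro-hetero-Diels-Alder loss of carbon dioxide from a 3,6-dihydro-2-pyranone to a diene. Going round the ring as drawn: O3 is joined to C4 and to the carbonyl carbon C6, C6 to the methylene C8, C8 to C5, C5 by the ring double bond to C7, and C7 back to C4. C4 also bears one hydrogen and is the stereocentre; C5 bears one hydrogen. Two ring bonds break: C8-C6 and C4-O3. That frees C6 with O3 and the carbonyl oxygen as carbon dioxide, in which O3-C6 rises to a double bond. The other fragment is the open-chain diene `[CH2:8]=[CH:5]/[C:7](=[CH:4]/C)c1ccoc1`: C7-C4 rises to a double bond, C8-C5 rises to a double bond, and C5-C7 drops to a single bond. Note for later: C8 is now a terminal methylene and C4 an alkene carbon bearing the methyl group and one hydrogen, its stereocentre gone. The two barriers are taken from the reactant at its lowest located minimum; one level serves throughout, B3LYP-D3(BJ)/def2-SVP in the gas phase, for geometries and harmonic frequencies too; in this class one molecule passes through the saddle point. To the electronic barrier is added the change in zero-point energy, the energy that a molecule's vibrations keep even at absolute zero. This step's barrier: 38.4 kcal/mol in electronic energy, 35.7 kcal/mol with zero-point energy; the correction is -2.7 kcal/mol. In the 491 steps counted for this class the median correction is -2.5 kcal/mol, four in five from -2.8 kcal/mol to -2.1 kcal/mol; this step's correction lies inside that range. With only the electronic barrier of a further step in hand: take off 2.5 kcal/mol, keep 0.4 kcal/mol as margin; at least four of five counted steps lay inside. On this step the rule predicts 35.9 kcal/mol, the calculation finds 35.7 kcal/mol, 0.2 kcal/mol away, inside the margin.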